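`COC(=O)[CH2:9][C:4]1([Se@@:2](C)=[O:5])CCCC1`

I read the groups first. C9 carries the ester group and H9. Next to it stands C4, a ring carbon. C4 carries Se2, and Se2 carries a methyl group and O5. The ring has five carbons.

Here is the whole step as drawn: `COC(=O)[CH2:9][C:4]1([Se@@:2](C)=[O:5])CCCC1>>COC(=O)[CH:9]=[C:4]1CCCC1.C[Se:2][OH:5]`.

The step drawn here, read from left to right, is a selenoxide syn elimination.

I count the changes. H9-C9 breaks. C4-Se2 breaks. H9-O5 forms. C9-C4 rises to a double bond, and Se2-O5 drops to a single bond. So two bonds break and one forms. H9 travels from C9 to O5. The new double bond stands next to the ester group.

For the bookkeeping ahead, bond orders are Wiberg bond orders in the IAO basis and charges are IAO charges, at B3LYP-D3(BJ)/def2-SVP.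

Now a blind forecast, made from the structures alone. From the structures one would expect H9 to be relatively acidic. The forecaster reasoned that the ester group on C9 should delocalize the negative charge building there. It reasoned that growing conjugation of the new double bond with the ester should stabilize the transition state. The forecaster argued that both features should lower the barrier. The forecaster pictured H9-C9 stretched further than H9-O5 at the saddle point. The forecaster concluded that H9 should leave C9 before the new bond to O5 could be complete. It judged that H9-C9 should be further along than H9-O5 in bond order.

I commit to the saddle point next. The calculation finds a single imaginary frequency of 904i cm-1 there. What moves in that mode? Of the stretching of the three forming and breaking bonds in the imaginary mode, H9-O5 makes up 53%, and of the stretching of the three forming and breaking bonds in the imaginary mode, H9-C9 makes up 46%.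

I want the lengths. The optimised structure has H9-O5 at 1.31 Å and H9-C9 at 1.31 Å and C4-Se2 at 2.42 Å at the transition state. For scale, I take an H9-C9 distance of 1.10 Å at the reactant end of the path and a C4-Se2 distance of 2.05 Å.

The blind forecast of 1.28 Å for H9-O5 at the transition state came out 0.03 Å too short, which counts as a hit.

The forecast of 1.38 Å for H9-C9 came out 0.07 Å too long, which counts as a hit.

How far has each bond come? H9-O5 stands at 45% of its change in bond order, and H9-C9 stands at 47% of its change in bond order.

The blind forecast that H9-C9 would be further along than H9-O5 at the transition state does not hold: H9-C9 and H9-O5 are about equally far along at the transition state.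

The carbon-selenium bond is next. C4-Se2 stands at 36% of its change in bond order at the transition state.

Now the carbon pair of the new double bond. The saddle point has C9-C4 with a bond order of 1.20.

Where on the path am I? On average the three forming and breaking bonds stand at 43% of their change in bond order. This is a central transition state.

What do the selenium and oxygen atoms carry? For selenium I set a charge of 1.05 e on Se2 at the reactant end of the path beside a charge of 0.75 e on Se2 at the transition state. For oxygen I set a charge of -0.87 e on O5 at the reactant end of the path beside a charge of -0.73 e on O5 at the transition state.

Only now the height. Here the level is ωB97M-V/def2-TZVP//B3LYP-D3(BJ)/def2-SVP in the gas phase, energies are told in electronic energy and a barrier is measured from the reactant at its lowest located minimum, save where something else is named. The climb comes out as a barrier of 20.3 kcal/mol in electronic energy above the reactant at its lowest located minimum at ωB97M-V/def2-TZVP//B3LYP-D3(BJ)/def2-SVP in the gas phase.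

The blind forecast of 19.0 kcal/mol for the barrier in electronic energy above the reactant at its lowest located minimum at ωB97M-V/def2-TZVP//B3LYP-D3(BJ)/def2-SVP in the gas phase came out 1.3 kcal/mol too low, which counts as a hit.

Where does the step end? It ends with a reaction energy of -1.3 kcal/mol in electronic energy between the separate, relaxed molecules of the two sides at ωB97M-V/def2-TZVP//B3LYP-D3(BJ)/def2-SVP in the gas phase.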